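`CO[C:6]([O:5][CH2:8][C:9](CC#N)=[CH2:4])=[CH2:1]>>CO[C:6](=[O:5])[CH2:1][CH2:4][C:9](CC#N)=[CH2:8]`

`CO[C:6](=[CH2:1])[O:5][CH2:8][C:9](C(=O)N(C)C)=[CH2:4]>>CO[C:6]([CH2:1][CH2:4][C:9](C(=O)N(C)C)=[CH2:8])=[O:5]`

One class holds both reactions shown: taken from left to right as drawn, either one is a Claisen-type [3,3]-sigmatropic rearrangement of an allyl vinyl or allyl aryl ether, sulfide or amine.

One swap separates the two drawings: C9 carries a cyanomethyl group in the cyanomethyl member and a dimethylcarbamoyl group in the dimethylcarbamoyl member. The cyanomethyl member ties that group on through a methylene carbon, and that carbon bears the cyano group; the dimethylcarbamoyl member ties it on through the carbonyl carbon of the amide. On the left-hand side of each reaction stands one open-chain ether. Its oxygen, O5, links C6 to C8. C6 also bears a methoxy group and is double-bonded to the methylene end C1; C8 is bonded to C9, which is double-bonded to the methylene end C4. On the right-hand side stands a methyl ester whose chain ends in an alkene: C6 is the ester carbon, C1 and C4 are the two methylene carbons of the chain, and C8 is the methylene end on C9. In both members C1-C4 is the new bond and O5-C8 is lost. C6-O5 rises to a double bond and C1-C6 drops to a single bond. C8-C9 rises to a double bond and C9-C4 drops to a single bond. C9 is one of the atoms whose bonds change, and the varied group sits directly on it on both sides.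

Reactants and products keep the structures optimised at B3LYP-D3(BJ)/def2-SVP, where their harmonic frequencies are computed as well; one definition serves both members: right-hand side less left-hand side, taken between the reactant and the product, each at its lowest located minimum; which member has the lower, that is the more negative, reaction energy is said only for differences above 1.0 kcal/mol; only the kind of energy changes; level and medium stay B3LYP-D3(BJ)/def2-SVP and the gas phase; the conditions behind a free energy are an ideal gas at 1 atm for each molecule, and 298.15 K.

In electronic energy the reaction energy of the cyanomethyl member is -35.8 kcal/mol and that of the dimethylcarbamoyl member -38.2 kcal/mol; the difference comes to 2.4 kcal/mol, and the lower value belongs to the dimethylcarbamoyl member.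

Taken in free energy, the reaction energy is -35.8 kcal/mol in the cyanomethyl member's case and -36.8 kcal/mol in the dimethylcarbamoyl member's; with a difference of 1.0 kcal/mol no lower member is named.

The difference, the dimethylcarbamoyl member's reaction energy less the cyanomethyl member's, is what a formal exchange would cost or give: the dimethylcarbamoyl member's reaction forwards together with the cyanomethyl member's backwards.

From electronic energy to free energy, 0.0 kcal/mol is the shift of the cyanomethyl member's reaction energy and +1.4 kcal/mol that of the dimethylcarbamoyl member's; with its sign, the difference is -2.4 kcal/mol before and -1.0 kcal/mol after the change, 1.4 kcal/mol apart.

For 1,477 pairs from 1,515 reactions of the class, this change of the kind of energy shifts a reaction energy by 0.7 kcal/mol and the difference within a pair by 0.6 kcal/mol, median sizes; in eight pairs out of ten the difference changes by at most 1.2 kcal/mol; ranking is possible in electronic energy for 1,083 pairs: in free energy the ranking comes out the same in 939, opposite in none, too close to call in 144; this pair is part of that count.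

Looking ahead to the next pair of this class, estimate the difference in free energy by the one in electronic energy; eight times out of ten the two lie within 1.2 kcal/mol; the lower member stays the lower in 939 of 1,083 pairs that can be ranked; for a single reaction energy the median shift is 0.7 kcal/mol, above the difference's 0.6 kcal/mol yet under two times that; agreement between the two settings is counted; the accuracy of the harmonic treatment is a separate matter.

This pair: a change of 1.4 kcal/mol in the difference, outside the 1.2 kcal/mol that covers eight pairs in ten; the dimethylcarbamoyl member lies lower in electronic energy, while in free energy no lower member can be named.

How often such an estimate holds was counted on some computed cases of the class; for further cases it may hold less often.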